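`FC(F)(F)c1ccc([N:8]=[N+:4]=[N-:5])cc1.CO/[CH:3]=[CH:6]/C`

Two bonds have to be made: N8-C3 forms and N5-C6 forms. None is marked as breaking. The partners are the azide `[N-]=[N+]=Nc1ccc(C(F)(F)F)cc1` and the enol ether `C/C=C/OC`, and with labels the step is `FC(F)(F)c1ccc([N:8]=[N+:4]=[N-:5])cc1.CO/[CH:3]=[CH:6]/C>>CO[C@@H:3]1[N:8](c2ccc(C(F)(F)F)cc2)[N:4]=[N:5][C@H:6]1C`.

Where do the labelled atoms sit? N8 is the azide nitrogen that carries the ring with the trifluoromethyl group, N4 is the middle nitrogen, N5 the end one. C3 bears the methoxy group, C6 the methyl group. In the drawn structures C3-C6 drops to a single bond, and N8-N4 drops to a single bond as well.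

What comes out? The product is `CO[C@H:3]1[C@H:6](C)[N:5]=[N:4][N:8]1c1ccc(C(F)(F)F)cc1`, with N8, N4, N5, C6 and C3 linked in a cycle.

What does the saddle point look like? There the reacting atoms form a ring of five atoms.

Where do the geometries come from? The saddle point and the minima on both sides were optimised at B3LYP-D3(BJ)/def2-SVP in the gas phase. Each other level is a single point on those structures.

Two questions are open. How does the barrier of this step differ once another level is applied to the same structures? And which way does each change go?

A convention is needed before any energy is named: the level is B3LYP-D3(BJ)/def2-SVP in the gas phase and the energies are given in electronic energy, unless something else is named; a barrier is counted from the separated molecules.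

The shifts are taken up ahead of the barriers, beginning with the level that keeps the basis set of the optimisation. According to the calculation, going from B3LYP-D3(BJ)/def2-SVP to B3LYP/def2-SVP//B3LYP-D3(BJ)/def2-SVP, in electronic energy in the gas phase, raises the barrier, counted from the separated molecules, by 7.2 kcal/mol.

Next is the level with the other name and the other basis set. Here going from B3LYP-D3(BJ)/def2-SVP to M06-2X/def2-TZVP//B3LYP-D3(BJ)/def2-SVP, in electronic energy in the gas phase, raises the barrier, counted from the separated molecules, by 9.7 kcal/mol.

How high is the barrier itself at each of the three? The geometry's own level yields a barrier of 11.5 kcal/mol in electronic energy above the separated molecules at B3LYP-D3(BJ)/def2-SVP in the gas phase.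

The single points at the second level give a barrier of 18.7 kcal/mol in electronic energy above the separated molecules at B3LYP/def2-SVP//B3LYP-D3(BJ)/def2-SVP in the gas phase.

For the third level the computed value is a barrier of 21.2 kcal/mol in electronic energy above the separated molecules at M06-2X/def2-TZVP//B3LYP-D3(BJ)/def2-SVP in the gas phase.

What separates the two sides of the step in energy? In the same order of levels, the optimised structures show a -30.7 kcal/mol reaction energy in electronic energy between the separate, relaxed molecules of the two sides at B3LYP-D3(BJ)/def2-SVP in the gas phase. The second level has a -22.3 kcal/mol reaction energy in electronic energy between the separate, relaxed molecules of the two sides at B3LYP/def2-SVP//B3LYP-D3(BJ)/def2-SVP in the gas phase. The third comes to a -30.9 kcal/mol reaction energy in electronic energy between the separate, relaxed molecules of the two sides at M06-2X/def2-TZVP//B3LYP-D3(BJ)/def2-SVP in the gas phase.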